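`COc1cccc([C:5]2=[C:4](C)[CH2:8][N:3]=[N:1][CH2:9]2)c1>>COc1cccc([C:5]([C:4](C)=[CH2:8])=[CH2:9])c1.[N:3]#[N:1]`

`CCOC(=O)[C:5]1=[C:4](C)[CH2:8][N:3]=[N:1][CH2:9]1>>CCOC(=O)[C:5]([C:4](C)=[CH2:8])=[CH2:9].[N:3]#[N:1]`

The two reactions shown share their class: either one, taken from left to right as drawn, is a retro-Diels-Alder loss of dinitrogen from a 3,6-dihydropyridazine to a diene.

One group alone separates the two reactions: C5 carries a 3-methoxyphenyl group in the 3-methoxyphenyl member and an ethoxycarbonyl group in the ethoxycarbonyl member. In each member the left-hand side is a single molecule with a six-membered ring. Its ring atoms, in sequence, are C5, C4, C8, N3, N1 and C9. The right-hand side of each member holds two molecules, dinitrogen and an open-chain diene. The changes of bonds are the same in both members. C8-N3 breaks and C9-N1 breaks. C8-C4 rises to a double bond, and C5-C9 rises to a double bond. C4-C5 drops to a single bond. N1-N3 rises to a triple bond.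

The changed group stands on C5 on both sides, and C5 is itself an atom whose bonds change. On the left-hand side C5 is a ring carbon next to C9, the atom bonded to N1 there; on the right-hand side C5 is an inner carbon of the diene, bonded to C4 and C9. In the 3-methoxyphenyl member a carbon of the benzene ring is bonded to C5, and the methoxy group stands meta to that carbon. In the ethoxycarbonyl member the carbonyl carbon is bonded to C5, and the ethyl group sits on the ether oxygen.

The same structures, those optimised at B3LYP-D3(BJ)/def2-SVP, are used at both levels; a difference of 1.0 kcal/mol or less is too close to call; above that, the lower reaction energy is the more negative or less positive one; gas phase and electronic energy are common to the four reaction energies; for both members the reaction energy is taken between the separate, relaxed molecules of the two sides, right-hand side less left-hand side.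

The reaction energies at B3LYP-D3(BJ)/def2-SVP are -28.8 kcal/mol (the 3-methoxyphenyl member) and -25.8 kcal/mol (the ethoxycarbonyl member); the 3-methoxyphenyl member's reaction energy is the lower of the two, by 3.0 kcal/mol.

For the reaction energy at B3LYP-D3(BJ)/def2-TZVP the calculation returns -35.0 kcal/mol for the 3-methoxyphenyl member and -32.1 kcal/mol for the ethoxycarbonyl member, so that the 3-methoxyphenyl member lies 2.9 kcal/mol lower.

On paper, the ethoxycarbonyl member's reaction forwards and the 3-methoxyphenyl member's backwards add up to an exchange, whose energy is the ethoxycarbonyl member's reaction energy less the 3-methoxyphenyl member's.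

On going from B3LYP-D3(BJ)/def2-SVP to B3LYP-D3(BJ)/def2-TZVP the reaction energy of the 3-methoxyphenyl member shifts by -6.2 kcal/mol, the one of the ethoxycarbonyl member by -6.3 kcal/mol; the difference reads +3.0 kcal/mol at B3LYP-D3(BJ)/def2-SVP and +2.9 kcal/mol at B3LYP-D3(BJ)/def2-TZVP and so changes by 0.1 kcal/mol.

Within the class (315 counted pairs from 253 reactions), the median sizes are 6.1 kcal/mol for the shift of a reaction energy and 0.3 kcal/mol for the change of a difference; in eight pairs out of ten the change stays at 0.7 kcal/mol or less; of 240 pairs with a lower member at B3LYP-D3(BJ)/def2-SVP, that member is still the lower at B3LYP-D3(BJ)/def2-TZVP in 224, the other one in none, and the call is too close in 16; this pair is one of the pairs counted for the class.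

If a further pair from the class is to be judged, no correction is applied: the difference at B3LYP-D3(BJ)/def2-SVP is taken over at B3LYP-D3(BJ)/def2-TZVP, and eight times out of ten that misses by 0.7 kcal/mol or less; the ranking is kept in 224 of 240 ranked pairs; one reaction energy alone shifts by 6.1 kcal/mol in the median, at least double the 0.3 kcal/mol of a difference; the 0.7 kcal/mol reflects how the differences scatter, not how accurate either level is.

For this pair the rule is off by 0.1 kcal/mol, a miss within the 0.7 kcal/mol that covers eight pairs in ten; and the 3-methoxyphenyl member keeps the lower reaction energy from B3LYP-D3(BJ)/def2-SVP to B3LYP-D3(BJ)/def2-TZVP.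

How often such an estimate holds was counted on some computed cases of the class; for further cases it may hold less often.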